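In the reaction `C[Si:3](C)(C)[N:8]1CC[C@@H](C(=O)C(F)(F)F)[C:5]1=[O:2]>>C[Si:3](C)(C)[O:2][C:5]1=[N:8]CC[C@H]1C(=O)C(F)(F)F`, a silicon atom, Si3, bearing three methyl groups sits on the ring nitrogen N8, and the neighbouring ring carbon C5 carries the carbonyl oxygen O2. The step drawn here, read from left to right, is a 1,3-shift of a silyl group from nitrogen to oxygen.

The reactant is a five-membered lactam. Its ring is made up of N8, two methylene carbons, a methine carbon and C5. N8 has three single bonds, to Si3, to C5 and to one of the methylene carbons, and it bears no hydrogen. C5 is bonded to N8, to the methine carbon and, by a double bond, to O2. The methine carbon stands next to C5 and bears one hydrogen and a trifluoroacetyl group, whose ketone carbonyl lies outside the ring and is joined to a carbon with three fluorine atoms. O2 has C5 as its only neighbour, and Si3 has N8 as its only neighbour beyond the methyl groups. The one atom C5 lies between N8 and O2.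

Four bonds change in this step. Si3-N8 breaks and Si3-O2 forms. N8-C5 rises to a double bond, and C5-O2 drops to a single bond. The bonds to the trifluoroacetyl group, the methine hydrogen, the methylene carbons and the methyl groups on silicon stand unchanged on both sides of the arrow. New in the product is a ring imine: N8 now bears no silicon, and O2 bears the trimethylsilyl group. Both molecules are neutral, with no formal charge on any atom.

Counted from the reactant at its lowest located minimum; in this class one molecule passes through the saddle point; all at B3LYP-D3(BJ)/def2-SVP in the gas phase, the geometries and harmonic frequencies too. Added here is the change in zero-point energy, the energy that a molecule's vibrations keep even at absolute zero. 29.2 kcal/mol in electronic energy, 28.5 kcal/mol with zero-point energy: a correction of -0.7 kcal/mol. In the 104 reactions counted for this class the median correction is -0.5 kcal/mol, four in five from -0.8 kcal/mol to -0.3 kcal/mol. What to try on a further reaction of the class: take off 0.5 kcal/mol, allow a margin of 0.3 kcal/mol; at least four cases in five stayed inside that. Here: 28.7 kcal/mol with the median correction, 28.5 kcal/mol by the calculation: 0.2 kcal/mol apart, inside the margin.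

How often such an estimate holds was counted on some computed cases of the class; for further cases it may hold less often.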